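Notes to self on this cycloaddition, starting from the drawn structures. The diene `Cl[C:5]([CH:9]=[CH2:1])=[CH2:7]` carries a chlorine on C5, an inner carbon; its two ends, C1 and C7, are plain methylene groups, and C9 bears only a hydrogen. The alkene partner `COC(=O)[CH:4]=[CH2:2]` has the methyl ester group on C4, while C2 is an unsubstituted methylene end. The product is `COC(=O)[C@@H:4]1[CH2:7][C:5](Cl)=[CH:9][CH2:1][CH2:2]1`.

Reading the bond changes off the drawings: C1-C2 forms and C7-C4 forms, so a carbocycle closes. C1-C9 drops to a single bond, C5-C7 drops to a single bond, and C2-C4 drops to a single bond. C9-C5 rises to a double bond, and the chlorine stays on that new alkene. The ester-bearing C4 ends up joined to C7, the methylene next to the chlorinated carbon, and C4 becomes a stereocentre.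

At the saddle point the reacting atoms form a ring of six atoms; the diene is s-cis and the approach is endo. All stationary points were optimised at B3LYP-D3(BJ)/def2-SVP in the gas phase; every other level is a single point on those structures.

Questions to keep open. How high is the barrier at the level that produced the geometries? What does each of the other levels make of the same saddle point and minima? What happens to the reaction energy?

Convention before any energy: unless something else is named, an energy here is an electronic energy at B3LYP-D3(BJ)/def2-SVP in the gas phase, and a barrier is counted from the separated molecules.

Barriers, taking the geometry's own level, then the other functional with the same basis set, then that functional with the other basis set: with the saddle point and the minima on both sides kept as optimised at B3LYP-D3(BJ)/def2-SVP, the barrier in electronic energy above the separated molecules in the gas phase comes to 9.8 kcal/mol at B3LYP-D3(BJ)/def2-SVP, 8.3 kcal/mol at PBE0-D3(BJ)/def2-SVP and 11.5 kcal/mol at PBE0-D3(BJ)/def2-TZVP.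

Reaction energies next, same order. For the geometry's own level the calculation gives a -47.9 kcal/mol reaction energy in electronic energy between the separate, relaxed molecules of the two sides at B3LYP-D3(BJ)/def2-SVP in the gas phase. The single points yield a -58.4 kcal/mol reaction energy in electronic energy between the separate, relaxed molecules of the two sides at PBE0-D3(BJ)/def2-SVP//B3LYP-D3(BJ)/def2-SVP in the gas phase. With the other basis set I get a -51.6 kcal/mol reaction energy in electronic energy between the separate, relaxed molecules of the two sides at PBE0-D3(BJ)/def2-TZVP//B3LYP-D3(BJ)/def2-SVP in the gas phase.

Now the shifts against the geometry's own level. In electronic energy in the gas phase, the change from B3LYP-D3(BJ)/def2-SVP to PBE0-D3(BJ)/def2-SVP//B3LYP-D3(BJ)/def2-SVP lowers the barrier, counted from the separated molecules, by 1.5 kcal/mol. In electronic energy in the gas phase, the change from B3LYP-D3(BJ)/def2-SVP to PBE0-D3(BJ)/def2-TZVP//B3LYP-D3(BJ)/def2-SVP raises the barrier, counted from the separated molecules, by 1.7 kcal/mol.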